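Two bonds have to be made and two broken in `c1ccc(-[c:1]2nc[cH:2][n:5][n:7]2)cc1.CS[C:9]#[CH:8]>>CS[c:9]1[cH:2]cn[c:1](-c2ccccc2)[cH:8]1.[N:5]#[N:7]`: C1-C8 and C2-C9 form, while C1-N7 and N5-C2 break. The ring of `c1ccc(-[c:1]2nc[cH:2][n:5][n:7]2)cc1` has six members, three of them nitrogen atoms, and carries a phenyl group. C1 bears that phenyl group and is bonded to N7; N7 is bonded to N5, and N5 to C2, which carries a hydrogen atom. In `[CH:8]#[C:9]SC` the triple bond joins C9, which bears the methylthio group, to C8, which bears a hydrogen atom. Each of C1 and C2 thus loses a bond to nitrogen and gains a bond to carbon. N5 and N7 leave as `N#N`. Read around the ring of `CS[c:9]1[cH:2]cn[c:1](-c2ccccc2)[cH:8]1`, the atoms run C1, C8, C9, C2, then the unlabelled carbon and the nitrogen atom.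

The step drawn here, read from left to right, is a Diels-Alder reaction of a triazine or pyridazine with an alkyne in which dinitrogen leaves in the same kinetic step. From the saddle point the path followed at this level leads down to the aromatic ring and N2 and passes the bicyclic adduct's geometry without stopping at a minimum.

Bond orders are Wiberg bond orders in the IAO basis. Barriers are counted from the complex of the two partners; unless something else is named they are given in electronic energy, in the gas phase, at B3LYP-D3(BJ)/def2-SVP. Where does the transition state lie on this path? The transition state comes at 15% of the stretch of the path in which the bonds change. How far have the four bonds changed there in bond order? The four forming and breaking bonds have made 21% of their change in bond order at the transition state, on average: by that measure (under 40% early, over 60% late) it is early; where it lies on the way, in per cent of the stretch, is another measure. How high is that saddle point? The calculation finds a 25.1 kcal/mol barrier in electronic energy above the complex of the two partners at B3LYP-D3(BJ)/def2-SVP in the gas phase. Beside it stands a 26.3 kcal/mol barrier in electronic energy above the complex of the two partners at ωB97M-V/def2-TZVP//B3LYP-D3(BJ)/def2-SVP in the gas phase.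

Do the two new bonds, C1-C8 and C2-C9, change one after the other or in the same stretch? Along the path C2-C9 and C1-C8 change together, and C2-C9 and C1-C8 are about equally far along at the transition state. The atoms to watch at the next point are C1 and C2. 26% into the stretch of the path in which the bonds change, the electronic energy at B3LYP-D3(BJ)/def2-SVP in the gas phase stands at 15.2 kcal/mol above the complex of the two partners; C1-C8 is 1.96 Å long (bond order 0.63), C2-C9 is 1.86 Å long (0.70), C1-N7 is 1.44 Å long (1.05), N5-C2 is 1.43 Å long (1.07).

And how do the breaking bonds stand against the forming ones? Along the path C1-N7 lags behind C1-C8, and along the path N5-C2 lags behind C2-C9. At which points of the stretch do the four bonds pass the middle of their change? C1-C8 reaches half of its change at 28% of the stretch of the path in which the bonds change, and C2-C9 reaches half of its change at 25% of that stretch. C1-N7 reaches half of its change at 71% of that stretch, and N5-C2 reaches half of its change at 72% of that stretch. At the transition state, N5-C2 and C1-N7 are about equally far along. The path runs in two stages through a single transition state, with no minimum between them.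

The two bonds to look at now are C1-N7 and N5-C2. 99% into the stretch of the path in which the bonds change, the electronic energy at B3LYP-D3(BJ)/def2-SVP in the gas phase stands at 59.0 kcal/mol below the complex of the two partners; C1-C8 is 1.42 Å long (bond order 1.31), C2-C9 is 1.41 Å long (1.31), C1-N7 is 2.27 Å long (0.10), N5-C2 is 2.29 Å long (0.10). The point at 99% of that stretch is not the path's end: its energy stands 36.7 kcal/mol above the minimum at the product end of the path. The computed step has a reaction energy of -95.7 kcal/mol in electronic energy between the minima at the two ends of the path at B3LYP-D3(BJ)/def2-SVP in the gas phase.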